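`N[CH:2]=[O:7].N#C[C:14]1([CH3:12])C[CH2:3]1>>N#C[C:14](C[CH2:3][CH:2](N)[OH:7])=[CH2:12]` is the first reaction, `C[C:10](O)=[O:13].N[N:5](N)[CH3:9]>>C[C@@:10](O)([O:13][CH3:9])[N:5](N)N` the second reaction.

Labelled atoms, starting with formamide. C2 is its carbonyl carbon, with an amino group and a hydrogen on it, and O7 is the carbonyl oxygen. The nitrile it meets is a cyclopropane. C14 is the ring carbon that carries the cyano group and a methyl group. C12 is the carbon of that methyl group, and H12 is one of its three hydrogens. C3 is a ring methylene, bonded to C14 and to the third ring atom, an unlabelled methylene.

Now acetic acid. C10 is its carbonyl carbon, carrying a methyl group and a hydroxyl group, and O13 is the carbonyl oxygen. The molecule it meets is built around N5, a nitrogen with three substituents: two amino groups and a methyl group. C9 is the carbon of that methyl group.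

What changes around formamide: C2-C3 forms and O7-H12 forms. C3-C14 breaks, which opens the three-membered ring, and C12-H12 breaks. C14-C12 rises to a double bond, and C2-O7 drops to a single bond. Tracing atoms instead of bonds, H12 passes from C12 to O7, and C3 passes from C14 to C2. The product is an open chain. Walking along it from the end: C12 is a terminal methylene, C14 holds the cyano group, the unlabelled methylene and C3 come next, and the chain stops at C2. That carbon keeps its amino group and now has a hydroxyl group made of O7 and the former H12. New at the end: a carbon-carbon double bond and a hydroxyl group. Gone: the ring and the carbonyl group.

What changes around acetic acid: N5-C10 forms and C9-O13 forms, while C9-N5 breaks. C10-O13 drops to a single bond. In terms of atoms, the methyl group of C9 passes from N5 to O13, and N5 lands on C10. The two amino groups stay on N5. In the product C10 is a saturated carbon with four different groups, drawn with a defined configuration: the methyl group and hydroxyl group it started with, a methoxy group made of O13 and C9, and N5 with its amino groups. New at the end: that methoxy group and the stereocentre.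

Side by side, each reaction puts a new bond on a carbonyl carbon and a new bond on the oxygen of that carbonyl, and each carbonyl ends as a carbon-oxygen single bond. In each, the atom arriving at the carbonyl carbon comes out of a bond that breaks. Two bonds form in each reaction; two break in the first reaction, and one breaks in the second reaction. The first reaction opens a ring and shifts a hydrogen, and the second reaction shifts a methyl group and has no ring in its drawing. At the saddle point of the first reaction the reacting atoms form a ring of six atoms: C2, C3, C14, C12, H12 and O7. At the saddle point of the second reaction they form a ring of four atoms: C10, N5, C9 and O13.

With the ring opening and the methyl transfer laid side by side, one or more of the bonds that form or break in the first reaction end at a hydrogen atom, in the second reaction none does; both start from two molecules and end as one; the two are paired because their electronic barriers lie within 5.0 kcal/mol, their heavy atoms within three, they share no molecule and are not of one class.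

Formamide has its hydrogens on the amino group and on C2, and the cyclopropane has them on the ring methylenes and on C12. Acetic acid has its hydrogens on the methyl group and the hydroxyl group, and the molecule around N5 has them on the two amino groups and on C9.

All barriers here stand at ωB97M-V/def2-TZVP on geometries from B3LYP-D3(BJ)/def2-SVP in the gas phase; each barrier is counted from the separated molecules. A frequency calculation at B3LYP-D3(BJ)/def2-SVP gives the zero-point and thermal terms; the temperature is 298.15 K.

For the first reaction, in kcal/mol: 72.4 in electronic energy, 70.2 with zero-point energy, 69.5 as an enthalpy, 82.4 as a free energy (harmonic, 1 atm), 80.8 as a free energy (low modes after Grimme, 1 M).

The second reaction's barrier in kcal/mol: electronic energy 72.0; with zero-point energy 72.1; enthalpy 71.5; free energy (harmonic, 1 atm) 85.3; free energy (low modes after Grimme, 1 M) 83.3.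

At 298.15 K a move of the standard state from 1 atm to 1 M takes 1.9 kcal/mol (RT ln 24.46) off both free-energy barriers: two molecules become one saddle point in each reaction. Apart from the standard state, the last step moves the first reaction's barrier by +0.3 and the second's by -0.1 kcal/mol: the low modes' treatment after Grimme.

In electronic energy the two barriers lie within 1.0 kcal/mol of each other; in free energy (low modes after Grimme, 1 M) the second reaction's is the higher by 2.5 kcal/mol. Step by step, the first reaction's barrier less the second's changes by -2.3 with zero-point energy, by -0.1 on the way to enthalpy, by -0.9 on the way to free energy and by +0.4 kcal/mol in the last step: together -2.9 kcal/mol, from +0.4 kcal/mol in electronic energy to -2.5 kcal/mol in free energy (low modes after Grimme, 1 M); a plus raises the first reaction's barrier against the second's. No other step moves the gap as far as zero-point energy does; in 57 of every 100 pairs of this kind (a hydrogen at the changing bonds in one reaction alone; both from two molecules to one) chosen as this one is, computed alike, in which one step leads at all, the same step leads. Adding zero-point energy moves the first reaction's barrier by -2.2 and the second reaction's by +0.1 kcal/mol: the first reaction's step is the lower.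

C12-H12, a bond that breaks, sits in the methyl group on C14, the ring carbon that also carries the cyano group.

The drawings show ten bonds to hydrogen at the start of the first reaction and eleven at the start of the second. Above 2,500 cm-1 the first reaction has ten modes in the two separate molecules and nine at the saddle point, the second eleven and eleven; in both the first count equals the number of bonds to hydrogen atoms; the first reaction has one such mode fewer at its saddle point and one bond to hydrogen that breaks, C12-H12; the second reaction has none fewer and none that breaks. Of the two zero-point steps the modes above 2,500 cm-1 give -4.3 in the first reaction and +0.8 kcal/mol in the second, the lower in the first reaction; all other modes together give +2.1 in the first and -0.7 kcal/mol in the second. As in 67 of 100 pairs of this kind, the reaction with a hydrogen among the atoms whose bonds form or break has the lower zero-point step; this share is counted over all pairs of the kind, and asks only which zero-point step is the lower. The modes above 2,500 cm-1 are the stretches of the bonds to hydrogen; in the first reaction the hydrogen whose bond breaks has no such stretch at the saddle point, and that stretch's zero-point energy comes off the barrier; of the gap of 5.1 kcal/mol that the modes above 2,500 cm-1 put between the two zero-point steps, all other modes together close 2.8 kcal/mol again.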